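I start with what is drawn. The reactant is `[H]/N=[N:9]/[C:2](=C)/[C:5](N)=[N:7]/C`. C2 carries a terminal methylene group, the diazenyl nitrogen N9 and the carbon C5. C5 carries an amino group and is doubly bonded to N7. N7 bears a methyl group. N9 is doubly bonded to a further nitrogen that holds a hydrogen.

The product is `[H]/N=[N:9]/[N:7](C)[C:5](N)=[C:2]=C`. I compare the two drawings atom by atom. C2-N9 breaks. N9-N7 forms. C5-N7 drops to a single bond. C5-C2 rises to a double bond. C2 then has a double bond on each side. The diazenyl group has moved from one end of a three-atom chain to the other. The reacting atoms C2, C5, N7 and N9 form a ring of four atoms at the transition state.

What would one expect from the structures alone? The forecaster reasoned that a ring this small would be cramped. It reasoned that the carbon with two double bonds would want to be linear, which the ring should resist. The forecaster thought the lone pairs on the two nitrogens could ease the shift somewhat, but it expected the cost to remain large. The forecaster judged the product less stable than the reactant, so it expected a late transition state. The forecaster argued that C2 could feed electrons into the new double bond while the new bond is still long, so the break at C2 should run ahead of the closure at N7. It expected a single saddle with no intermediate.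

Now I walk the path. Two conventions come in here. On the energies, what follows is electronic energy at B3LYP-D3(BJ)/def2-SVP in the gas phase wherever nothing else is named, with each barrier counted from the minimum at the reactant end of the path. On the bonds, by bond order is meant the Wiberg bond order in the IAO basis, by charge the IAO charge.

I stop at a point on the way up and look at the two bonds around N9. In the calculation, at 26% of the stretch of the path in which the bonds change the electronic energy at B3LYP-D3(BJ)/def2-SVP in the gas phase is 59.5 kcal/mol above the minimum at the reactant end of the path, with N9-N7 at 2.00 Å (bond order 0.23), C2-N9 at 1.82 Å (0.82).

Where is the top? I commit to the computed position: the transition state lies at 42% of the stretch of the path in which the bonds change. The climb to it is a barrier in electronic energy above the minimum at the reactant end of the path at B3LYP-D3(BJ)/def2-SVP in the gas phase that comes to 74.3 kcal/mol. A second level on the same geometry gives a barrier in electronic energy above the minimum at the reactant end of the path at ωB97M-V/def2-TZVP//B3LYP-D3(BJ)/def2-SVP in the gas phase that comes to 84.0 kcal/mol. As to the height, the blind forecast of 40.0 kcal/mol for the barrier in electronic energy above the minimum at the reactant end of the path at B3LYP-D3(BJ)/def2-SVP in the gas phase lies 34.3 kcal/mol under the calculated value.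

How do the two bonds stand to each other in the middle of the stretch? For the new bond, N9-N7 is half changed at 43% of the stretch of the path in which the bonds change. For the old one, C2-N9 is half changed at 41% of that stretch. Turning to the sequence: the blind forecast that C2-N9 would change before N9-N7 along the path stays open: the calculation does not settle it. The forecast that the transition state would be late does not hold: judged by how far the bond changes have come, the transition state is central.

Next I look beyond the top, on the product side, again at the two contacts of N9. There, at 75% of the stretch of the path in which the bonds change the electronic energy at B3LYP-D3(BJ)/def2-SVP in the gas phase is 45.9 kcal/mol above the minimum at the reactant end of the path, with N9-N7 at 1.42 Å (bond order 1.03), C2-N9 at 2.34 Å (0.09).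

One question is left, the number of stages. On the shape of the path, the blind forecast that the path would run in one stage holds: the path has a single stage.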